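Look at what sits around the reacting atoms before anything else. The reactant `[H]/N=[C:5]1\O[C:2](C)=[CH:6]\[C:9]1=[N:4]\[H]` is a five-membered ring made of one oxygen and four carbons. C5 is bonded to the ring oxygen and carries an imino group outside the ring. Its neighbour C9 carries the second imino group, the one that ends in N4. C2 is the other carbon on the oxygen; it bears the methyl group and is drawn with a double bond to C6. C6 has one hydrogen and links C2 to C9.

What has to happen? In the product `[H]/N=[C:5]1\O[C:2]1(C)[CH:6]=[C:9]=[NH:4]` you find C5, the oxygen and C2 in a three-membered ring, and a chain of C6, C9 and N4 hanging from C2. So C5-C2 forms and C5-C9 breaks. C2-C6 drops to a single bond, and C9-C6 rises to a double bond. In short, C5 moves from one end of a three-carbon unit to the other.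

What would you expect from the drawings alone? A forecaster who saw only the structures reasoned that the small ring and the cumulated chain should be costly compared with the conjugated ring. It reasoned that a step so far uphill should have a transition state lying late on the path. The forecaster expected a high barrier, since it thought such a shift of a carbon would have no easy route. It pictured C5-C9 stretching until the ring would be almost open, and only then would C5 swing over to C2. The forecaster concluded that breaking should come before forming, and that the path would run as an opening stage and then a closing stage.

Now walk the path with me. Two conventions come in here: what follows is electronic energy at B3LYP-D3(BJ)/def2-SVP in the gas phase wherever nothing else is named, with each barrier counted from the minimum at the reactant end of the path, and the bond orders are of Wiberg's kind, in the IAO basis.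

Keep your eye on the two bonds at C5. Where do they stand near the reactant end? 22% into the stretch of the path in which the bonds change, the electronic energy at B3LYP-D3(BJ)/def2-SVP in the gas phase stands at 58.4 kcal/mol above the minimum at the reactant end of the path; C5-C2 is 1.98 Å long (bond order 0.07), C5-C9 is 1.80 Å long (0.77).

How high is the top? The calculation finds a barrier of 93.7 kcal/mol in electronic energy above the minimum at the reactant end of the path at B3LYP-D3(BJ)/def2-SVP in the gas phase. On the same geometry the second method yields a barrier of 93.0 kcal/mol in electronic energy above the minimum at the reactant end of the path at ωB97M-V/def2-TZVP//B3LYP-D3(BJ)/def2-SVP in the gas phase. Set beside that, the blind forecast of 55.0 kcal/mol for the barrier in electronic energy above the minimum at the reactant end of the path at B3LYP-D3(BJ)/def2-SVP in the gas phase was 38.7 kcal/mol too low.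

Where on the path does that top sit? The transition state lies at 60% of the stretch of the path in which the bonds change. The blind forecast that the transition state would be late holds: judged by how far the bond changes have come, the transition state is late.

Next, watch each of the two bonds at C5 pass its midpoint. C5-C9 reaches half of its change at 49% of the stretch of the path in which the bonds change, and C5-C2 reaches half of its change at 57% of that stretch. As for the sequence, the blind forecast that C5-C9 would change before C5-C2 along the path has the numbers leaning in its favour: they put C5-C9 ahead, though not by enough on every measure for a firm call.

Go on to the product end and look at the same two bonds once again. 98% into the stretch of the path in which the bonds change, the electronic energy at B3LYP-D3(BJ)/def2-SVP in the gas phase stands at 70.1 kcal/mol above the minimum at the reactant end of the path; C5-C2 is 1.56 Å long (bond order 0.88), C5-C9 is 2.36 Å long (0.04).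

One question is left, the number of stages. The blind forecast that the path would run in two stages does not hold: the path has a single stage.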